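Start with what hangs on the reacting atoms, as drawn: `C[C@@H:6](c1ccc(F)cc1)/[CH:8]=[CH:5]\[CH:1]=[CH2:4]>>C/[C:6](c1ccc(F)cc1)=[CH:8]/[CH:5]=[CH:1]\[CH3:4]`. The step drawn here, read from left to right, is a [1,5]-sigmatropic hydrogen shift.

C6 carries a methyl group, a para-fluorophenyl group, the hydrogen H6 and the dienyl chain, which it joins through C8. C6 is a drawn stereocentre. Along the chain, C8 and C5 share a double bond, drawn cis, with C6 and C1 on the same side. C5 and C1 are joined by a single bond, and C1 and C4 by a double bond. C8, C5 and C1 each bear one hydrogen, and C4 is a methylene end with two hydrogens. Every substituent on this stretch stands on C6; the other four carbons bear hydrogen alone. Neither the aryl group nor the methyl group on C6 has a bond that changes.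

Six bonds are involved. H6-C6 breaks and H6-C4 forms. C6-C8 rises to a double bond, and C5-C1 rises to a double bond. C8-C5 drops to a single bond, and C1-C4 drops to a single bond.

In the product, C4 is a methyl group with three hydrogens. C6 has no hydrogen and bears its methyl and aryl groups on a double bond to C8, so the drawn stereocentre is gone. The new C5-C1 double bond is drawn cis, with C8 and C4 on the same side.

On geometries from B3LYP-D3(BJ)/def2-SVP throughout: electronic energies in the gas phase, with barriers from the reactant at its lowest located minimum. At B3LYP-D3(BJ)/def2-SVP this step's barrier is 33.3 kcal/mol, at ωB97M-V/def2-TZVP 37.7 kcal/mol: a move by +4.4 kcal/mol. Its class, 502 steps computed alike, has a median of +3.3 kcal/mol for that change, with eight of ten from +0.8 kcal/mol to +4.5 kcal/mol: this step lies inside that span. The barrier at B3LYP-D3(BJ)/def2-SVP with the class's median added came within 2.5 kcal/mol of the barrier at ωB97M-V/def2-TZVP in eight of ten or more of these steps: allow for as much on a next step of the class. For this step the sum is 36.6 kcal/mol and the barrier at ωB97M-V/def2-TZVP 37.7 kcal/mol: 1.1 kcal/mol apart, within the allowance.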